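The ring of atoms in which the bonds change has six members at the transition state of the step `FC(F)(F)/[CH:7]=[CH:9]/[CH:1]=[CH2:2].C[C:4](C=O)=[CH2:6]>>C[C@:4]1(C=O)[CH2:2][CH:1]=[CH:9][C@H:7](C(F)(F)F)[CH2:6]1`. The step drawn here, read from left to right, is a Diels-Alder reaction. C2, C1, C9, C7, C6 and C4 make up the ring at the transition state. C2 and C7 are the ends of the diene `[CH2:2]=[CH:1]/[CH:9]=[CH:7]/C(F)(F)F`, with C1 and C9 between them and the trifluoromethyl group on C7. C4 and C6 are the double-bonded carbons of `[CH2:6]=[C:4](C)C=O`, and C4 bears the methyl group and the formyl group. Two bonds form, C2-C4 and C7-C6. C2-C1 drops to a single bond, C9-C7 drops to a single bond, C4-C6 drops to a single bond, and C1-C9 rises to a double bond.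

The saddle point, exo and with the formyl group s-cis to the reacting C4-C6 double bond, and the minima on both sides were optimised at B3LYP-D3(BJ)/def2-SVP in the gas phase; every other level discussed here is a single point on those geometries. Three questions are open for this one saddle point. What barrier does each level give? What reaction energy does each level give? And by how much does each barrier differ from the one at the geometry's own level?

The level is B3LYP-D3(BJ)/def2-SVP in the gas phase, the energies are given in electronic energy and a barrier is counted from the separated molecules, unless something else is named. How high is the barrier before any change of level? The calculation gives a barrier of 12.8 kcal/mol in electronic energy above the separated molecules at B3LYP-D3(BJ)/def2-SVP in the gas phase. A single point on the optimised structures yields a barrier of 12.3 kcal/mol in electronic energy above the separated molecules at B3LYP-D3(BJ)/6-31G(d)//B3LYP-D3(BJ)/def2-SVP in the gas phase. The next single point brings a barrier of 14.9 kcal/mol in electronic energy above the separated molecules at M06-2X/6-31G(d)//B3LYP-D3(BJ)/def2-SVP in the gas phase. Its neighbour in the series presents a barrier of 19.3 kcal/mol in electronic energy above the separated molecules at M06-2X/def2-TZVP//B3LYP-D3(BJ)/def2-SVP in the gas phase. Another entry in the series is a barrier of 14.9 kcal/mol in electronic energy above the separated molecules at PBE0-D3(BJ)/def2-TZVP//B3LYP-D3(BJ)/def2-SVP in the gas phase. The series closes with a barrier of 16.6 kcal/mol in electronic energy above the separated molecules at ωB97X-D/def2-SVP//B3LYP-D3(BJ)/def2-SVP in the gas phase.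

Now the reaction energies, taken in the order of the barriers. The opening pair of levels shows a -43.6 kcal/mol reaction energy in electronic energy between the separate, relaxed molecules of the two sides at B3LYP-D3(BJ)/def2-SVP in the gas phase and a -42.8 kcal/mol reaction energy in electronic energy between the separate, relaxed molecules of the two sides at B3LYP-D3(BJ)/6-31G(d)//B3LYP-D3(BJ)/def2-SVP in the gas phase. The middle pair shows a -50.3 kcal/mol reaction energy in electronic energy between the separate, relaxed molecules of the two sides at M06-2X/6-31G(d)//B3LYP-D3(BJ)/def2-SVP in the gas phase and a -43.4 kcal/mol reaction energy in electronic energy between the separate, relaxed molecules of the two sides at M06-2X/def2-TZVP//B3LYP-D3(BJ)/def2-SVP in the gas phase. The closing pair shows a -46.5 kcal/mol reaction energy in electronic energy between the separate, relaxed molecules of the two sides at PBE0-D3(BJ)/def2-TZVP//B3LYP-D3(BJ)/def2-SVP in the gas phase and a -52.0 kcal/mol reaction energy in electronic energy between the separate, relaxed molecules of the two sides at ωB97X-D/def2-SVP//B3LYP-D3(BJ)/def2-SVP in the gas phase.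

How far, then, does each barrier lie from the one at the geometry's own level? Taking the levels in the order used above, in electronic energy in the gas phase, the change from B3LYP-D3(BJ)/def2-SVP to B3LYP-D3(BJ)/6-31G(d)//B3LYP-D3(BJ)/def2-SVP moves the barrier, counted from the separated molecules, by 0.5 kcal/mol: the two values count as about the same. Next in the series, in electronic energy in the gas phase, the change from B3LYP-D3(BJ)/def2-SVP to M06-2X/6-31G(d)//B3LYP-D3(BJ)/def2-SVP raises the barrier, counted from the separated molecules, by 2.1 kcal/mol. For the level after that, in electronic energy in the gas phase, the change from B3LYP-D3(BJ)/def2-SVP to M06-2X/def2-TZVP//B3LYP-D3(BJ)/def2-SVP raises the barrier, counted from the separated molecules, by 6.5 kcal/mol. Turning to the next name in the series, in electronic energy in the gas phase, the change from B3LYP-D3(BJ)/def2-SVP to PBE0-D3(BJ)/def2-TZVP//B3LYP-D3(BJ)/def2-SVP raises the barrier, counted from the separated molecules, by 2.1 kcal/mol. Finally, in electronic energy in the gas phase, the change from B3LYP-D3(BJ)/def2-SVP to ωB97X-D/def2-SVP//B3LYP-D3(BJ)/def2-SVP raises the barrier, counted from the separated molecules, by 3.8 kcal/mol.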